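`O=[C:9]1[CH2:5][C:8](c2cccc(Cl)c2)=[C:3](Cl)[CH2:1][O:7]1>>O=[C:9]=[O:7].Clc1cccc([C:8](=[CH2:5])[C:3](Cl)=[CH2:1])c1`

`O=[C:9]1[CH2:5][C:8](Cl)=[C:3](Cl)[CH2:1][O:7]1>>O=[C:9]=[O:7].Cl[C:8](=[CH2:5])[C:3](Cl)=[CH2:1]`

Each of the two reactions drawn here, read from left to right, is a retro-hetero-Diels-Alder loss of carbon dioxide from a 3,6-dihydro-2-pyranone to a diene.

Both the 3-chlorophenyl member and the chloro member start from the same six-membered ring, which runs through C9, C5, C8, C3, C1 and O7 and closes back on C9. C9 is the carbonyl carbon of a cyclic ester, with O7 as its ring oxygen. C5 and C1 are methylene carbons, C8 and C3 share the ring double bond, and C3 carries a chlorine atom in both molecules. The ring opens at two places: C5-C9 breaks and C1-O7 breaks. No new connection between atoms arises. Along the atoms that stay linked, C5-C8 rises to a double bond, C3-C1 rises to a double bond, C8-C3 drops to a single bond and O7-C9 rises to a double bond.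

The one group that differs stands on C8: a 3-chlorophenyl group in the 3-chlorophenyl member and a chlorine atom in the chloro member. C8 keeps all its neighbours through the reaction. It is bonded directly to C5, the atom that loses its bond to C9, and C3 stands between it and C1, the atom that loses its bond to O7.

Each reaction gives two products. One is carbon dioxide, built from C9, O7 and the carbonyl oxygen. The other is an open-chain diene with C5, C8, C3 and C1 in a row, methylene ends at C5 and C1, chlorine on C3 and the varied group on C8.

For either member a barrier is the height above the reactant at its lowest located minimum; which barrier is the lower is said only for gaps over 1.0 kcal/mol; both kinds of energy rest on the geometries computed at B3LYP-D3(BJ)/def2-SVP, and the harmonic frequencies are computed there too; the level B3LYP-D3(BJ)/def2-SVP and the gas phase apply to every barrier here; 298.15 K and 1 atm, ideal gas, are the conditions of the free energies.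

For the 3-chlorophenyl member the barrier in electronic energy is 39.4 kcal/mol, for the chloro member it is 42.2 kcal/mol; the 3-chlorophenyl member's is the lower by 2.8 kcal/mol.

The 3-chlorophenyl member's barrier stands at 37.4 kcal/mol and the chloro member's at 40.1 kcal/mol in free energy; between the two lies a gap of 2.7 kcal/mol, the 3-chlorophenyl member being the lower.

Between electronic energy and free energy the two barriers move by -2.0 kcal/mol (the 3-chlorophenyl member) and -2.1 kcal/mol (the chloro member); the gap between the two, counted as the chloro member's barrier less the 3-chlorophenyl member's, changes from +2.8 kcal/mol to +2.7 kcal/mol, by 0.1 kcal/mol.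

Over 387 counted pairs, made of 306 reactions of this class, the same change of the kind of energy moves a barrier by 2.1 kcal/mol in the median and a pair's gap by 0.5 kcal/mol, sizes without sign; eight of ten gaps move by 1.1 kcal/mol or less; counted over the 267 pairs whose gap is called in electronic energy: the same order in free energy in 242, the other order in 1, too close to call in 24; this pair is among those counted.

When a further pair of the class is taken up, the estimate of the gap in free energy is the gap in electronic energy, to within 1.1 kcal/mol in eight cases of ten; a barrier by itself moves by 2.1 kcal/mol in the median, at least twice as far as a gap (0.5 kcal/mol); what is counted is what the change of the kind of energy does to a pair's gap, not the error of the harmonic treatment.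

Here the gap moves by 0.1 kcal/mol, which is within the allowance of 1.1 kcal/mol; the 3-chlorophenyl member has the lower barrier in electronic energy and in free energy alike: the order holds.

How often such an estimate holds was counted on some computed cases of the class; for further cases it may hold less often.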